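Bonds to make and break in `C/[N:1]=[C:3](\C)[C:9](=[O:2])[NH:7]C>>C[N:1]([C:3](C)=[C:9]=[O:2])[NH:7]C`: N7-N1 forms and N7-C9 breaks. A nitrogen-nitrogen bond forms, a carbon-nitrogen bond breaks, a carbon-carbon single bond becomes a double bond and a carbon-nitrogen double bond becomes a single bond: this step and the other members of its class, steps that start from one molecule, taken from a public data set and computed anew, share this pattern of bonds. For the class it counts which bonds change and which of them share an atom, nothing else in the molecule; no member has more than 9 non-hydrogen atoms. The reactant is an open-chain amide with an imine on the carbon next to its carbonyl group. C9 is the carbonyl carbon, double-bonded to O2 and single-bonded to C3 and to the amide nitrogen N7. N7 bears one hydrogen and one methyl group. C3 is the imine carbon and bears a methyl group; its double bond goes to N1, which bears a methyl group too. C9 and C3 stand between N7 and N1 in the chain, so the amide nitrogen, with its hydrogen and methyl group, changes partner across that pair of carbons. C3-N1 drops to a single bond and C9-C3 rises to a double bond. The ring of the reacting atoms at the saddle point has four members, N7, N1, C3 and C9, and O2 lies outside it. The product is a ketene: C9 now bears two double bonds, to C3 and O2, and nothing else. C3 bears its methyl group and N1, and the new N7-N1 bond makes a hydrazine unit with a methyl group on each nitrogen.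

Electronic energies in the gas phase, barriers from the minimum at the reactant end of the path; both levels on geometries from B3LYP-D3(BJ)/def2-SVP. At B3LYP/def2-SVP this step's barrier is 90.4 kcal/mol, at B3LYP-D3(BJ)/def2-SVP 89.8 kcal/mol: a move by -0.6 kcal/mol. Over 67 steps of the class, computed alike, that change has a median of -0.4 kcal/mol; its middle eight tenths run from -1.0 kcal/mol to 0.0 kcal/mol: this step lies inside that span. A small median move, -0.4 kcal/mol: the allowance is what to mind; the barrier at B3LYP-D3(BJ)/def2-SVP of a next step computed alike is estimated by its barrier at B3LYP/def2-SVP with the class's median added, give or take 0.6 kcal/mol: eight of ten or more of the counted steps lay inside. On this step itself the barrier at B3LYP/def2-SVP lies 0.6 kcal/mol from the one at B3LYP-D3(BJ)/def2-SVP; the median added brings it to 90.0 kcal/mol, 0.2 kcal/mol away: within the allowance. This step is itself among the 67 steps counted.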